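In `C[S:8][O:6][CH2:1][C:4]#[C:3]c1cccc(C#N)c1>>C[S@:8](=[O:6])[C:3](c1cccc(C#N)c1)=[C:4]=[CH2:1]`, the bond C3-S8 forms and the bond C1-O6 breaks. The reactant is an open chain with a sulfur-oxygen single bond at one end and an alkyne at the other. A methyl group sits on sulfur S8, whose other neighbour is oxygen O6. O6 is bonded to the methylene carbon C1, which carries two hydrogens and stands next to the alkyne carbon C4. The other alkyne carbon, C3, carries a phenyl ring, and that ring has a cyano group in the meta position relative to C3. Along the chain, three atoms lie between S8 and C3: O6, C1 and C4. At the transition state, S8, O6, C1, C4 and C3 form a ring of five atoms. The product is an allene that is also a sulfoxide: C3-C4 drops to a double bond, C4-C1 rises to a double bond, and O6-S8 rises to a double bond. C3 now bears sulfur, O6 is bonded to sulfur alone, and C1 is a methylene end.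

We have computed 35 reactions of this reaction's class ourselves and counted them into a card (the numbers of one class's reactions, counted together); as drawn, each of them is a [2,3]-sigmatropic rearrangement of a propargylic sulfenate to an allenyl sulfoxide; they all start from a propargylic methanesulfenate with a group on the alkyne's end carbon or the carbon that bears oxygen, or a propargylic sulfenate with a group on the alkyne's end carbon and a CH2 group on sulfur. At ωB97M-V/def2-TZVP//B3LYP-D3(BJ)/def2-SVP in the gas phase, all energies are electronic; a barrier counts from the minimum at the reactant end of the path. The card's median barrier is 22.0 kcal/mol, and eight of ten of its barriers lie between 15.6 kcal/mol and 23.9 kcal/mol. Estimating each member by the median of all the others gives a mean absolute error of 1.9 kcal/mol, and 74% of the members come out within two kcal/mol. This reaction's own estimate, made without it, is 22.1 kcal/mol. For this reaction the calculation gives a barrier of 21.4 kcal/mol. Held against the range that eight in ten of the card's barriers fill, this barrier lies inside it. Estimate and calculation lie 0.7 kcal/mol apart, the estimate too high; on the mean the card errs by 1.9 kcal/mol, so this miss is the smaller. At the saddle point, C3-S8 spans 2.08 Å to 2.57 Å over the card's middle eight tenths, is estimated at 2.31 Å and calculated at 2.25 Å; C1-O6 spans 1.77 Å to 1.97 Å over the card's middle eight tenths, is estimated at 1.93 Å and calculated at 1.85 Å.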